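`O=[N+]([O-])c1ccc([C:8]2=[CH:3][C@H:6]3[O:5][C:11](=O)[C@:10]2(C(F)(F)F)[CH:1]=[CH:4]3)cc1`

What does changing the group on C10 from trifluoromethyl to chloro do to the barrier for losing carbon dioxide from this bridged lactone?

Let us read the drawing first, one atom at a time. The trifluoromethyl member is written `O=[N+]([O-])c1ccc([C:8]2=[CH:3][C@H:6]3[O:5][C:11](=O)[C@:10]2(C(F)(F)F)[CH:1]=[CH:4]3)cc1>>O=[C:11]=[O:5].O=[N+]([O-])c1ccc(-[c:8]2[c:10](C(F)(F)F)[cH:1][cH:4][cH:6][cH:3]2)cc1`, and the chloro member starts from `O=[C:11]1[O:5][C@H:6]2[CH:4]=[CH:1][C@:10]1(Cl)[C:8](c1ccc([N+](=O)[O-])cc1)=[CH:3]2`. The two reactants differ in one group alone, and C10 carries that group. C10 has three other neighbours: C11, the lactone carbonyl carbon; C1, which is doubly bonded to C4; and C8, which bears the nitrophenyl group and is doubly bonded to C3. On the far side of the bridge, C6 holds O5, and O5 is joined to C11. Two bonds break, C10-C11 and C6-O5. The atoms C11 and O5 leave as carbon dioxide, and the carbons left behind end up in a new benzene ring. The varied group therefore sits directly on an atom that loses a bond.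

What would one expect from the drawing alone? The forecaster reasoned that C10 would run short of electrons as C10-C11 stretched. A chloro group on C10 could feed lone-pair density into that vacancy and ease the stretch. The forecaster argued that a trifluoromethyl group would offer no such help and would pull density away from that same carbon. The forecaster concluded that the chloro member would have the lower barrier and judged how wide the gap would be.

The level is ωB97M-V/def2-TZVP//B3LYP-D3(BJ)/def2-SVP in the gas phase and the energies are given in electronic energy, unless something else is named; a barrier is counted from the reactant at its lowest located minimum. On the order of the two members, the blind forecast that the chloro member would have the lower barrier holds: the barrier in electronic energy above the reactant at its lowest located minimum at ωB97M-V/def2-TZVP//B3LYP-D3(BJ)/def2-SVP in the gas phase for the chloro member, 17.7 kcal/mol, is lower than that for the trifluoromethyl member, 19.2 kcal/mol. The blind forecast of 2.0 kcal/mol for the gap by which the chloro member would lie below the other, both barriers taken in electronic energy above the reactant at its lowest located minimum at ωB97M-V/def2-TZVP//B3LYP-D3(BJ)/def2-SVP in the gas phase, came out 0.5 kcal/mol too large, which counts as a hit. Put as one plain difference, the barrier in electronic energy above the reactant at its lowest located minimum at ωB97M-V/def2-TZVP//B3LYP-D3(BJ)/def2-SVP in the gas phase of the trifluoromethyl member lies 1.5 kcal/mol above that of the chloro member.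

Now we can look inside each transition state. Bond orders are Wiberg bond orders in the IAO basis and charges are IAO charges, at B3LYP-D3(BJ)/def2-SVP. The group stands on C10, and the bond to ask about is C10-C11, set against its partner C6-O5. At the transition state of the chloro member, C6-O5 is further along than C10-C11. At the transition state of the trifluoromethyl member, C6-O5 is further along than C10-C11. As for the place on the path, the transition state is early in both members.

Next, take the atom that carries the varied group. There, the charge on C10 at the transition state of the trifluoromethyl member, -0.10 e, is more negative than that at the transition state of the chloro member, -0.05 e. Around it, the two members are about the same in the C10-C11 distance, the C6-O5 distance, the charge on C6, the charge on O5 and the charge on C11, all at the transition state.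

Then go to where the step ends, with carbon dioxide gone and the benzene ring complete: the reaction energy in electronic energy between the separate, relaxed molecules of the two sides at ωB97M-V/def2-TZVP//B3LYP-D3(BJ)/def2-SVP in the gas phase for the chloro member, -48.2 kcal/mol, is lower than that for the trifluoromethyl member, -46.8 kcal/mol.

For the second pair of barriers, the barrier in electronic energy above the reactant at its lowest located minimum at B3LYP-D3(BJ)/def2-SVP in the gas phase for the chloro member, 13.0 kcal/mol, is lower than that for the trifluoromethyl member, 14.1 kcal/mol.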